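`CC[O:9][C@:8]1(COC(C)=O)[N:6]=[N:5]1`

C8, the one ring carbon of the reactant, bears an ethoxy group through O9 and a methylene group whose oxygen carries an acetyl group; its other two bonds are to N5 and N6. The step as drawn is `CC[O:9][C@:8]1(COC(C)=O)[N:6]=[N:5]1>>CC[O:9][C:8]COC(C)=O.[N:6]#[N:5]`. As drawn, from left to right, this step is a loss of dinitrogen from a diazirine to a carbene. The left side is one molecule, `CC[O:9][C:8]1(COC(C)=O)[N:6]=[N:5]1`, whose three-membered ring holds one carbon and two nitrogen atoms. The right side has two molecules. One of them, `CC[O:9][C:8]COC(C)=O`, is the carbene: C8 has just two bonds here, one to O9 and one to the methylene carbon, and the ring is gone. The other, `[N:6]#[N:5]`, is dinitrogen, made up of N5 and N6. Both C8-N6 and C8-N5 break, and no new bond forms between atoms that were apart on the left side. N6-N5 is double in the ring and triple in the dinitrogen. The comparison is of electronic energies in the gas phase; each reaction energy is taken between the separate, relaxed molecules of the two sides; the geometries come from B3LYP-D3(BJ)/def2-SVP and stay the same at both levels. The reaction energy of this step is 3.2 kcal/mol at M06-2X/def2-TZVP, 0.5 kcal/mol at ωB97M-V/def2-TZVP; that is a shift of -2.7 kcal/mol. For this class (107 counted steps), shifts run from -2.9 kcal/mol to -1.8 kcal/mol in eight cases of ten, with a median of -2.6 kcal/mol; this step is among those counted and lies inside that span. For a further step of this class, the class's rule gives its reaction energy at ωB97M-V/def2-TZVP as the one at M06-2X/def2-TZVP less 2.6 kcal/mol, usually to within 0.8 kcal/mol (how far the span above reaches from its median); the margin tells how well the one level can stand in for the other in this class, not how accurate either is. This step by the rule: 3.2 kcal/mol less 2.6 kcal/mol comes to 0.6 kcal/mol; at ωB97M-V/def2-TZVP the calculation gives 0.5 kcal/mol, 0.1 kcal/mol away, inside the margin.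

How often such an estimate holds was counted on some computed cases of the class; for further cases it may hold less often.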